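How high is the barrier that separates the forms of this amide? The drawing gives the place to begin: `Cc1cc(=O)oc2cc(Oc3c[cH:5][c:1]([NH:4][C:3]([C:2](F)(F)F)=[O:7])cn3)ccc12` On the left stands a benzene ring fused to a lactone ring that bears a methyl group. An ether oxygen joins this fused system to a pyridine ring, and the pyridine carbon C1 carries the amide nitrogen N4. No bond forms or breaks: this is a rotation about the bond from carbon to nitrogen of an N-aryl amide. The moving part is C3-N4, the link between the trifluoroacetyl carbon C3 and N4; C3 also holds O7 and the trifluoromethyl carbon C2, and N4 also holds H4 and C1. The side of O7 is held by H4 at the start and by C1 at the end. A neural network potential named OrbMol v2 produced both geometries and energies.

The forecaster saw only the drawing and the motion. H4 on the side of O7 marked the start as the unusual cis arrangement, with the ring lying beside the bulky trifluoromethyl group and forced to twist, and with the carbonyl and nitrogen-hydrogen dipoles poorly aligned. The end looked like the normal arrangement, where C1 lay beside O7, the ring could stay almost coplanar, and a ring hydrogen could touch O7 weakly. The step was therefore judged downhill, by more than in a simple amide, through the loss of the ring clash and the gain in conjugation. For the barrier, the forecaster began from the stable form of an ordinary anilide, reasoning that sharing nitrogen donation with the ring lowered it, while the withdrawing trifluoromethyl group and the electron-poor pyridine raised it by making the carbonyl demand the lone pair more strongly; the forecaster was mistaken about the pyridine, which sits on N4 and instead competes with the carbonyl for that lone pair. The excess energy of the start was then subtracted from that figure. At the saddle point the lone pair was pictured perpendicular to the carbonyl system with the partial double bond lost, and the axis was expected to stretch, the electron-poor acyl carbon keeping it from growing further.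

Energies are gas-phase electronic energy, counted from the starting form. On this scale the computation gives a 15.5 kcal/mol barrier. The path was traced from a single initial conformer. Counted from the start, the final form is 3.8 kcal/mol lower. The same profile gives 19.3 kcal/mol for the reverse step.

The geometry along the path begins with the axis. C3-N4 is 1.36 Å at the start, 1.43 Å at the transition state and 1.35 Å at the end. C3-C2 is 1.55 Å at all three points. The dihedral angle O7-C3-N4-H4 passes from about 0° at the start to 58° at the saddle and to about 180° at the end. The dihedral angle O7-C3-N4-C1 reads -66° at the saddle, against about 180° at the start and about 0° at the end. At the saddle point both groups on N4 lean toward O7, one on each face of the carbonyl plane. The total of the bond angles around N4 reads about 335° in the transition state, against 360° at the start and 360° at the end. Only one of the two paths over the top was computed. The neighbouring bonds take part as well. A turn about C1-N4 comes with the motion: the tilt about C1-N4, counted from flat, goes from about 90° at the start to about 55° in the transition state and to about 5° at the end. A turn about C3-C2 comes with the motion. The potential was fitted to ωB97M-V with def2-TZVPD. The forecast can now be set beside these figures, item by item. For the barrier the forecast stood at 12.0 kcal/mol, 3.5 kcal/mol too low. On end minus start the forecaster said -6.0 kcal/mol, which is 2.2 kcal/mol too low. The guess of 1.43 Å for the axis at the transition state met the computed value.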